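`O=[C:6]1[O:9][CH2:1][C@H:8]1C(F)(F)F`

Two bonds have to break in this step: C8-C6 breaks, and C1-O9 breaks. Both lie in the four-membered ring of the reactant `O=[C:6]1[O:9][CH2:1][C@H:8]1C(F)(F)F`, in which the carbonyl carbon C6 is joined to the ring oxygen O9, O9 to the methylene carbon C1, C1 to C8, and C8 back to C6. C8 also carries the trifluoromethyl group. When the two ring bonds are gone, the remaining two ring bonds hold the fragments: C8-C1 rises to a double bond, giving the alkene `C=CC(F)(F)F`, and O9-C6 rises to a double bond, giving `O=C=O`. The whole change is written `O=[C:6]1[O:9][CH2:1][C@H:8]1C(F)(F)F>>O=[C:6]=[O:9].FC(F)(F)[CH:8]=[CH2:1]`.

The saddle point of this ring opening and the minima on both sides of it were optimised at B3LYP-D3(BJ)/def2-SVP in the gas phase; every other level enters as a single point on those geometries. How high is the barrier of this step? What does the dispersion term contribute to it, and what does a change to another level do to the number?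

On the convention, what follows is electronic energy at B3LYP-D3(BJ)/def2-SVP in the gas phase wherever nothing else is named, with each barrier counted from the reactant at its lowest located minimum. The dispersion term is taken up as the opening item: at B3LYP-D3(BJ)/def2-SVP, in electronic energy, the D3(BJ) dispersion term moves the barrier, counted from the reactant at its lowest located minimum, by 0.5 kcal/mol, which counts as about the same. Next comes the range-separated level: set against B3LYP-D3(BJ)/def2-SVP, ωB97X-D/def2-SVP//B3LYP-D3(BJ)/def2-SVP raises the barrier, counted from the reactant at its lowest located minimum, by 6.7 kcal/mol, both in electronic energy in the gas phase.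

With the shifts stated, the barriers themselves can be set down in that sequence of levels. At the geometry's own level the ring opening has a 39.9 kcal/mol barrier in electronic energy above the reactant at its lowest located minimum at B3LYP-D3(BJ)/def2-SVP in the gas phase. Leaving the dispersion term out, the calculation gives a 40.4 kcal/mol barrier in electronic energy above the reactant at its lowest located minimum at B3LYP/def2-SVP//B3LYP-D3(BJ)/def2-SVP in the gas phase. The third single-point evaluation yields a 46.6 kcal/mol barrier in electronic energy above the reactant at its lowest located minimum at ωB97X-D/def2-SVP//B3LYP-D3(BJ)/def2-SVP in the gas phase.

The reaction energies, from the lactone to the two separate products, are taken in the same sequence. The optimisation level itself assigns the step a reaction energy in electronic energy between the separate, relaxed molecules of the two sides at B3LYP-D3(BJ)/def2-SVP in the gas phase that comes to -11.6 kcal/mol. For the level that omits the dispersion term, the computed result is a reaction energy in electronic energy between the separate, relaxed molecules of the two sides at B3LYP/def2-SVP//B3LYP-D3(BJ)/def2-SVP in the gas phase that comes to -14.9 kcal/mol. The remaining level returns a reaction energy in electronic energy between the separate, relaxed molecules of the two sides at ωB97X-D/def2-SVP//B3LYP-D3(BJ)/def2-SVP in the gas phase that comes to -7.8 kcal/mol.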